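In `COC(=O)C[C:1]#[N+:9][S-:2].C[Se][CH:5]=[CH2:6]>>COC(=O)C[C:1]1=[N:9][S:2][CH2:6][C@H:5]1[Se]C`, two bonds have to be made, C1-C5 and S2-C6. Nothing is broken outright: C1-N9 drops to a double bond and C5-C6 drops to a single bond. As drawn, from left to right, this step is a 1,3-dipolar cycloaddition of a nitrile sulfide to an alkene.

In `COC(=O)C[C:1]#[N+:9][S-:2]`, C1 is triply bonded to N9, which carries the positive formal charge, and N9 is bonded to S2, which carries the negative one; C1 also holds a methylene group leading to the methyl ester. In `[CH2:6]=[CH:5][Se]C`, C5 carries a selenium atom with its methyl group, and C6 is a methylene end, doubly bonded to C5. The new bonds therefore join C1 to C5 and S2 to C6. The drawn product `COC(=O)C[C:1]1=[N:9][S:2][CH2:6][C@H:5]1[Se]C` holds a five-membered ring, with the formal charges gone. Around that ring, C1 is doubly bonded to N9, N9 is bonded to S2, S2 to C6, C6 to C5, and C5 back to C1. The side chain with the ester stays on C1 and the selenium stays on C5, both outside the ring. The drawings leave open how high the path climbs and how the changes in C1-C5 and S2-C6 are spaced along it.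

In the calculation, barriers are counted from the complex of the two partners; unless something else is named they are given in electronic energy, in the gas phase, at B3LYP-D3(BJ)/def2-SVP. Throughout, the bond orders are of Wiberg's kind, in the IAO basis.

How many stages does the path have? The path runs in one stage. Where on the path does the transition state lie? The transition state lies at 37% of the stretch of the path in which the bonds change, and judged by how far the bond changes have come, the transition state is early. At that point the atoms to look at are C1, C5, S2 and C6: 37% into the stretch of the path in which the bonds change, the electronic energy at B3LYP-D3(BJ)/def2-SVP in the gas phase stands at 13.6 kcal/mol above the complex of the two partners; C1-C5 is 2.27 Å long (bond order 0.27), S2-C6 is 2.72 Å long (0.28).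

How high is the barrier? The calculation gives a barrier of 13.6 kcal/mol in electronic energy above the complex of the two partners at B3LYP-D3(BJ)/def2-SVP in the gas phase. Beside it stands a barrier of 16.6 kcal/mol in electronic energy above the complex of the two partners at ωB97M-V/def2-TZVP//B3LYP-D3(BJ)/def2-SVP in the gas phase.

Do the two new bonds, C1-C5 and S2-C6, change together or one after the other? At the transition state, S2-C6 and C1-C5 are about equally far along. Bond by bond, C1-C5 reaches half of its change at 52% of the stretch of the path in which the bonds change, and S2-C6 reaches half of its change at 53% of that stretch.

Then C1, C5, S2 and C6 are again the atoms to look at: 98% into the stretch of the path in which the bonds change, the electronic energy at B3LYP-D3(BJ)/def2-SVP in the gas phase stands at 26.2 kcal/mol below the complex of the two partners; C1-C5 is 1.56 Å long (bond order 0.97), S2-C6 is 2.13 Å long (0.89). The point at 98% of that stretch is not the path's end: its energy stands 11.8 kcal/mol above the minimum at the product end of the path. The step has a reaction energy of -38.0 kcal/mol in electronic energy between the minima at the two ends of the path at B3LYP-D3(BJ)/def2-SVP in the gas phase. This step's reaction energy is better taken from ωB97M-V/def2-TZVP, which on the same geometries gives -46.1 kcal/mol.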